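The step as drawn is `C[C:2](C)=[N+:7]=[N-:6].c1cncc(C[C:9]#[CH:3])c1>>C[C:2]1(C)[N:7]=[N:6][C:9](Cc2cccnc2)=[CH:3]1`. On the left, C2 carries two methyl groups and is bonded to N7, and N6 is the terminal nitrogen. In the alkyne, C3 is the terminal carbon and bears a hydrogen, while C9 bears a methylene group that links it to the pyridine ring. On the right, C2-C3 and N6-C9 are new bonds, and they close a ring of five atoms: C2, N7, N6, C9 and C3. C2-N7 drops to a single bond, and C3-C9 drops to a double bond.

As drawn, from left to right, this step is a 1,3-dipolar cycloaddition of a diazo compound to an alkyne.

Where was the geometry found? The saddle point and the minima on both sides were optimised at B3LYP-D3(BJ)/def2-SVP, and each further level below is a single point on those geometries. At the saddle point the reacting atoms form a ring of five atoms.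

How high is the barrier at the geometry's own level, and where does the product lie? Unless something else is named, an energy here is an electronic energy at B3LYP-D3(BJ)/def2-SVP in the gas phase and a barrier is counted from the separated molecules. For the climb to the saddle point, the calculation arrives at a barrier that comes to 9.0 kcal/mol above the separated molecules, in electronic energy at B3LYP-D3(BJ)/def2-SVP in the gas phase. For the whole step it has a reaction energy of -57.8 kcal/mol between the separate, relaxed molecules of the two sides, in electronic energy at B3LYP-D3(BJ)/def2-SVP in the gas phase.

What does PBE0-D3(BJ)/def2-SVP give, with its basis set unchanged? On those geometries the climb comes out as a barrier that comes to 8.4 kcal/mol above the separated molecules, in electronic energy at PBE0-D3(BJ)/def2-SVP//B3LYP-D3(BJ)/def2-SVP in the gas phase. The two sides of the step stand at a reaction energy of -66.1 kcal/mol between the separate, relaxed molecules of the two sides, in electronic energy at PBE0-D3(BJ)/def2-SVP//B3LYP-D3(BJ)/def2-SVP in the gas phase. Going from B3LYP-D3(BJ)/def2-SVP to PBE0-D3(BJ)/def2-SVP//B3LYP-D3(BJ)/def2-SVP, in electronic energy in the gas phase, moves the barrier, counted from the separated molecules, by 0.6 kcal/mol: the two values count as about the same.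

What comes out at M06-2X/6-31G(d)? On the same geometries the result is a barrier that comes to 10.6 kcal/mol above the separated molecules, in electronic energy at M06-2X/6-31G(d)//B3LYP-D3(BJ)/def2-SVP in the gas phase. Between reactants and product, the computed result is a reaction energy of -63.2 kcal/mol between the separate, relaxed molecules of the two sides, in electronic energy at M06-2X/6-31G(d)//B3LYP-D3(BJ)/def2-SVP in the gas phase. Going from B3LYP-D3(BJ)/def2-SVP to M06-2X/6-31G(d)//B3LYP-D3(BJ)/def2-SVP, in electronic energy in the gas phase, raises the barrier, counted from the separated molecules, by 1.6 kcal/mol.

And what of ωB97X-D/6-311+G(d,p), the remaining level? On those same geometries the calculation brings a barrier that comes to 12.4 kcal/mol above the separated molecules, in electronic energy at ωB97X-D/6-311+G(d,p)//B3LYP-D3(BJ)/def2-SVP in the gas phase. For the step as a whole there stands a reaction energy of -61.5 kcal/mol between the separate, relaxed molecules of the two sides, in electronic energy at ωB97X-D/6-311+G(d,p)//B3LYP-D3(BJ)/def2-SVP in the gas phase. Going from B3LYP-D3(BJ)/def2-SVP to ωB97X-D/6-311+G(d,p)//B3LYP-D3(BJ)/def2-SVP, in electronic energy in the gas phase, raises the barrier, counted from the separated molecules, by 3.4 kcal/mol.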